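Which of the three bonds that are made or lost here has changed least at the saddle point, the carbon-carbon bond or one of the two bonds to the hydrogen?

Let us put the two reactants on the board: `C/[CH:3]=[CH:9]/[CH2:8]C` and `[NH:5]=[CH2:6]`. In the alkene, C3 and C9 share the double bond, and C3 carries a methyl group. Next to C9 stands C8, a saturated carbon that holds a methyl group and the hydrogen H8. The imine is as small as an imine can be: N5 doubly bonded to the methylene carbon C6.

Now we write the product beside them: `C[CH:3]([CH2:6][NH2:5])/[CH:9]=[CH:8]\C`. We read the changes off one by one. C3-C6 forms, and it ties the two molecules into one. N5-H8 forms, so the nitrogen becomes an amino group. C8-H8 breaks. The remaining changes are in the framework. C3-C9 drops to a single bond. C9-C8 rises to a double bond. C6-N5 drops to a single bond. If we trace the atoms C3, C9, C8, H8, N5 and C6 round, we come back to C3, so the reacting atoms form a ring of six at the transition state.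

What do we want to know about that ring? How long are the three contacts, and how is the hydrogen shared between C8 and N5?

The saddle point and the energies are the RGD1 data set's: electronic energies at B3LYP-D3/TZVP in the gas phase, each side as the set optimised it, each molecule on its own. The set assigned the saddle point to this reaction with a trained classifier and reports no path followed from it at a DFT level. Bond orders (Wiberg, IAO basis) and IAO charges are ours, at B3LYP-D3(BJ)/def2-SVP on the set's geometries.

The optimised saddle point has lengths of 2.32 Å for C3-C6 and 1.26 Å for N5-H8 and 1.44 Å for C8-H8 at the transition state. Lengths of different kinds of bond are awkward to set side by side, and bond orders serve us here. For the hydrogen we find that C8-H8 has made 60% of its change in bond order, and that N5-H8 has made 55% of its change in bond order. In the calculation's own classification, at the transition state, C8-H8 and N5-H8 are about equally far along. What about the carbon-carbon bond? There C3-C6 has made 35% of its change in bond order at the transition state, and at the transition state, N5-H8 is further along than C3-C6. That answers our opening question.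

Which side does this picture look like as a whole? We note that on average the three forming and breaking bonds stand at 50% of their change in bond order at the transition state, and this is a central transition state.

Only now do we turn to the energies. How high is the climb? The calculation gives a barrier of 28.5 kcal/mol above the separate reactants. How do the two sides compare? For the step as written we have a reaction energy of -19.9 kcal/mol. And for the way back, computed on the same footing, there is a reverse barrier of 48.4 kcal/mol above the product.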